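`CC(=O)[N-:9]/[N+:2](C)=[N:8]/C.CO[C:5]#[CH:3]`

Five atoms make up the ring in which the bonds change: N9, N2 and N8 from `C/[N:8]=[N+:2](\C)[N-:9]C(C)=O`, and C3 and C5 from the triple bond of `[CH:3]#[C:5]OC`. N9 carries the acetyl group, and N2 and N8 carry a methyl group each. C5 carries the methoxy group and C3 its hydrogen. N8-C3 forms and N9-C5 forms, so two new bonds close the ring. N8-N2 drops to a single bond, and C3-C5 goes from triple in the starting molecule to double in the product `COC1=CN(C)N(C)N1C(C)=O`.

A synthetic chemist wants one figure for a step like this. How high is the barrier? Which figure goes in the notebook, and how far does it move with the kind of energy and with the method behind it?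

First the ground rules: unless something else is named, an energy here is an electronic energy at ωB97M-V/def2-TZVP on geometries from B3LYP-D3(BJ)/def2-SVP in the gas phase, and a barrier is counted from the separated molecules. On that footing the step has a barrier of 12.9 kcal/mol in electronic energy above the separated molecules at ωB97M-V/def2-TZVP//B3LYP-D3(BJ)/def2-SVP in the gas phase. Bringing in the vibrations at their lowest level, the calculation arrives at a barrier of 14.1 kcal/mol in electronic energy with zero-point energy above the separated molecules at ωB97M-V/def2-TZVP//B3LYP-D3(BJ)/def2-SVP in the gas phase.

The enthalpy of activation is the heat that must go in, at constant pressure, to take the starting molecules up to the saddle point. For this step the figure is a barrier of 13.4 kcal/mol in enthalpy above the separated molecules at ωB97M-V/def2-TZVP//B3LYP-D3(BJ)/def2-SVP in the gas phase.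

Anyone quoting free energy has a barrier of 27.4 kcal/mol in free energy (harmonic, 1 atm) above the separated molecules at ωB97M-V/def2-TZVP//B3LYP-D3(BJ)/def2-SVP in the gas phase. Handling the low modes differently, the calculation arrives at a barrier of 27.4 kcal/mol in free energy (low modes after Grimme, 1 atm) above the separated molecules at ωB97M-V/def2-TZVP//B3LYP-D3(BJ)/def2-SVP in the gas phase. On the other standard state the figures are a barrier of 25.5 kcal/mol in free energy (harmonic, 1 M) above the separated molecules at ωB97M-V/def2-TZVP//B3LYP-D3(BJ)/def2-SVP in the gas phase and a barrier of 25.5 kcal/mol in free energy (low modes after Grimme, 1 M) above the separated molecules at ωB97M-V/def2-TZVP//B3LYP-D3(BJ)/def2-SVP in the gas phase.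

The method that produced the geometries offers a second view of these steps. There, going from electronic energy to enthalpy at B3LYP-D3(BJ)/def2-SVP in the gas phase moves the barrier, counted from the separated molecules, by 0.5 kcal/mol, which counts as about the same. In the same way, going from electronic energy to free energy (harmonic, 1 atm) at B3LYP-D3(BJ)/def2-SVP in the gas phase raises the barrier, counted from the separated molecules, by 14.5 kcal/mol.

Now the method itself: keeping the structures of the saddle point and of the minima on both sides as B3LYP-D3(BJ)/def2-SVP gave them, the barrier in electronic energy above the separated molecules in the gas phase is 6.5 kcal/mol at B3LYP-D3(BJ)/def2-SVP, 11.6 kcal/mol at M06-2X/6-311+G(d,p), 13.9 kcal/mol at M06-2X/def2-TZVP, 5.6 kcal/mol at PBE0-D3(BJ)/def2-SVP and 12.9 kcal/mol at ωB97M-V/def2-TZVP. Taking the methods one at a time, set against B3LYP-D3(BJ)/def2-SVP, M06-2X/6-311+G(d,p)//B3LYP-D3(BJ)/def2-SVP raises the barrier, counted from the separated molecules, by 5.1 kcal/mol, both in electronic energy in the gas phase. Next, set against B3LYP-D3(BJ)/def2-SVP, M06-2X/def2-TZVP//B3LYP-D3(BJ)/def2-SVP raises the barrier, counted from the separated molecules, by 7.3 kcal/mol, both in electronic energy in the gas phase. Finally, set against B3LYP-D3(BJ)/def2-SVP, PBE0-D3(BJ)/def2-SVP//B3LYP-D3(BJ)/def2-SVP moves the barrier, counted from the separated molecules, by 0.9 kcal/mol, which counts as about the same, both in electronic energy in the gas phase.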